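`C[O:2][C:7]Cc1cccnc1.C[SiH3:1]`

Three bonds have to be reckoned with in this step, C7-Si1, C7-H1 and Si1-H1, and the reaction that contains them is `C[O:2][C:7]Cc1cccnc1.C[SiH3:1]>>C[O:2][C@@H:7](Cc1cccnc1)[SiH2:1]C`. The step drawn here, read from left to right, is an insertion of a singlet carbene into the Si-H bond of a hydrosilane.

On the left stand two molecules. One is the carbene, in which C7 is drawn with two bonds. It bears a methoxy group, attached through O2, and a methylene group that links it to a pyridine ring, at the ring position meta to the ring nitrogen. The other molecule is methylsilane, in which Si1 bears a methyl group and three hydrogens, H1 among them. No formal charge is drawn on either molecule.

On the right stands one molecule, also drawn with no formal charge. C7-Si1 is a new bond, C7-H1 is a new bond, and Si1-H1 is lost: two bonds form and one breaks. Both new bonds end at C7, which is drawn with four bonds on the product side. Si1 has four bonds on both sides, with C7 in the place of H1. The four groups at C7 are all different, and the product is drawn as a single stereoisomer, with its configuration at C7 specified.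

Energies, geometries and harmonic frequencies alike come from B3LYP-D3(BJ)/def2-SVP, gas phase; the class is one in which two molecules become one; for both reaction energies the reactant side's energy is taken off the product side's: a difference between the separate, relaxed molecules of the two sides; free energies are for ideal gases at 298.15 K, each species at 1 atm. The correction of this step is +16.8 kcal/mol: its reaction energy is -67.6 kcal/mol in electronic energy and -50.8 kcal/mol in free energy. By itself the entropy term is +12.4 kcal/mol: of two molecules' translation and rotation only one molecule's is left in the product; zero-point energy and thermal enthalpy make up the other +4.4 kcal/mol of the correction. Leaving the class aside and counting all 22,021 computed steps in which two molecules become one, none larger than 28 non-hydrogen atoms, the corrections centre on a median of +18.1 kcal/mol, with four in five between +16.1 kcal/mol and +19.7 kcal/mol; for a step whose class is not counted, that gives: electronic reaction energy plus 18.1 kcal/mol, margin 2.0 kcal/mol. The margin is too narrow for some kinds of joining, though, whose correction is only about 15 kcal/mol. Within the class, over 39 counted steps, the correction has its median at +16.8 kcal/mol; +15.1 kcal/mol to +18.3 kcal/mol holds four of five; this step lies inside that range. The reaction energy in free energy of a further step of this class is estimated by its electronic reaction energy plus 16.8 kcal/mol, the margin being 1.7 kcal/mol (how far that range reaches from its median); such a margin covers the correction alone and says nothing of how accurate either reaction energy is. For this step the coarser estimate is -49.5 kcal/mol, the computed value -50.8 kcal/mol: 1.3 kcal/mol away, inside the coarser rule's margin of 2.0 kcal/mol. With the class's median, -67.6 kcal/mol plus 16.8 kcal/mol, the estimate for this step, -50.8 kcal/mol, meets the computed value to the tenth; here the class's rule comes nearer.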